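`C/[N:7]=[C:2](\C)[O:4][c:5]1ccccc1F>>C[N:7]([C:2](C)=[O:4])[c:5]1ccccc1F`

`Cc1cccc[c:5]1[O:4]/[C:2](C)=[N:7]/C>>Cc1cccc[c:5]1[N:7](C)[C:2](C)=[O:4]`

The two reactions drawn here belong to one class: read from left to right, each is a Chapman rearrangement.

One swap separates the two drawings: the fluoro member carries a fluorine on the aryl ring where the methyl member carries a methyl group. Everything else is identical. Each reactant is an aryl imidate. C2 bears a methyl group, is double-bonded to N7 and single-bonded to O4. N7 bears a methyl group of its own, and O4 links C2 to the ring carbon C5. Bond changes, the same for both members: C5-N7 forms and C5-O4 breaks, so the aryl ring passes from oxygen to nitrogen. In the same step, C2-N7 drops to a single bond and O4-C2 rises to a double bond. Now the position of the swapped group: it sits on the ring carbon directly next to C5, ortho to it. C5 gains one bond and loses another, while the carbon holding the group does neither. Products: two tertiary amides, in which N7 carries its methyl group, the aryl ring and C2, and C2 carries O4 as a carbonyl oxygen plus its methyl group.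

No lower barrier is named where the two lie within 1.0 kcal/mol; every barrier below is an electronic energy at B3LYP-D3(BJ)/def2-SVP; a barrier means, for both members, the height above the reactant at its lowest located minimum; no structure is optimised anew in the solvent model: the geometries are the gas-phase ones.

The barriers in the gas phase are 40.7 kcal/mol for the fluoro member and 41.5 kcal/mol for the methyl member; at 0.8 kcal/mol apart the two are too close to call.

In a conductor-like polarizable continuum model of toluene the barrier is 39.4 kcal/mol for the fluoro member and 40.6 kcal/mol for the methyl member; the gap is 1.2 kcal/mol, and the lower barrier is the fluoro member's.

From the gas phase to the conductor-like model of toluene the fluoro member's barrier moves by -1.3 kcal/mol and the methyl member's by -0.9 kcal/mol; taken as the methyl member's barrier less the fluoro member's, the gap is +0.8 kcal/mol in the gas phase and +1.2 kcal/mol in the conductor-like model of toluene, a move of 0.4 kcal/mol.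

For the 178 pairs counted in this class, which 132 reactions make up, the sizes of the moves have these medians: 1.1 kcal/mol for a barrier, 0.4 kcal/mol for a gap; for eight of ten gaps the move is 0.8 kcal/mol or less; the order that is called in the gas phase, in 99 pairs, stands in the conductor-like model of toluene in 85, is turned round in none and is too close to call in 14; this pair is among those counted.

With a further pair of the class in view, the gap in the conductor-like model of toluene is usually found within 0.8 kcal/mol of the gap in the gas phase; against a gap's 0.4 kcal/mol, a barrier's own median move is 1.1 kcal/mol: twice as much or more; these numbers are on the change of medium alone, not on how true the continuum model is.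

Worked on this pair: a move of 0.4 kcal/mol, within the allowance of 0.8 kcal/mol; too close to call in the gas phase, the pair's order is called in the conductor-like model of toluene: the fluoro member has the lower barrier.

How often such an estimate holds was counted on some computed cases of the class; for further cases it may hold less often.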